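`C[C:6](=O)[O:2]/[C:3](C)=[N:5]/c1ccncc1`

N5-C6 must form and O2-C6 must break in this reaction as drawn: `C[C:6](=O)[O:2]/[C:3](C)=[N:5]/c1ccncc1>>C[C:6](=O)[N:5](c1ccncc1)[C:3](C)=[O:2]`.

As drawn, from left to right, this step is a Mumm rearrangement.

What does the reactant hold? It is one neutral molecule, `C[C:6](=O)[O:2]/[C:3](C)=[N:5]/c1ccncc1`, with no formal charge on any atom. Its centre is C3, which bears a methyl group, a single bond to O2 and a double bond to N5. O2 has two neighbours: C3 and C6. C6 is the carbonyl carbon of an acetyl group, and it also bears a methyl group and a doubly bound oxygen that has no label. N5 has two neighbours as well: C3 and a pyridine ring, attached through the ring carbon opposite the ring nitrogen.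

Which atom changes its partner? C6 does. N5-C6 forms and O2-C6 breaks, so the acetyl group passes from O2 to N5, across the chain of O2, C3 and N5. C6 keeps its methyl group and its carbonyl oxygen.

What happens at C3? C3-O2 rises to a double bond and C3-N5 drops to a single bond. C3 keeps both neighbours and its methyl group.

What is new in the product? In `C[C:6](=O)[N:5]([C:3](C)=[O:2])c1ccncc1`, O2 is a carbonyl oxygen with C3 as its one neighbour, and N5 bears two acetyl groups and the pyridine ring, each through a single bond.

Does the ring take part? No bond of the pyridine ring stands among those that change. Both sides hold the same atoms, so reactant and product are isomers.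

Barriers from the reactant at its lowest located minimum, in electronic energy, in the gas phase, on geometries optimised at B3LYP-D3(BJ)/def2-SVP.

The barrier of this step: 23.3 kcal/mol at M06-2X/def2-TZVP; 21.1 kcal/mol at ωB97M-V/def2-TZVP; the move, -2.2 kcal/mol.

Over 51 steps of the class, computed alike, that change has a median of -2.5 kcal/mol; its middle eight tenths run from -2.9 kcal/mol to -2.1 kcal/mol: this step lies inside that span.

Add the class's median to a barrier at M06-2X/def2-TZVP: in eight of ten or more of these steps the sum lay within 0.4 kcal/mol of the barrier at ωB97M-V/def2-TZVP; on a next step of the class allow for as much.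

On this step itself 23.3 kcal/mol with the median added gives 20.8 kcal/mol, 0.3 kcal/mol from the 21.1 kcal/mol at ωB97M-V/def2-TZVP: within that allowance; taken as it is, the barrier at M06-2X/def2-TZVP misses that at ωB97M-V/def2-TZVP by 2.2 kcal/mol; this step is itself among the 51 steps counted.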